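Groups on the reacting atoms first, straight off the drawing: `N/N=[C:6](\O)[CH:3](N)[C-:2]=[NH2+:9]>>N/N=[C:6](O)/[C:2]([NH2:9])=[CH:3]\N`. C3 carries one hydrogen and an amino group, and it links the other two reacting carbons, C6 and C2. C6 bears a hydroxyl group and a double bond to a nitrogen that carries an amino group. C2 bears no hydrogen: it has a formal minus charge and a double bond to N9, which has two hydrogens and a formal plus charge. The bonds that change in this step: a carbon-carbon bond forms, a carbon-carbon bond breaks, a carbon-carbon single bond becomes a double bond and a carbon-nitrogen double bond becomes a single bond; the members of its class, steps that start from one molecule, drawn from a public data set and recomputed here, share this pattern. The class takes in which changing bonds share an atom and leaves out all else in a structure; in size the members go up to 10 non-hydrogen atoms. The reactant is an open chain, neutral overall, with its two formal charges on the neighbours C2 and N9. C6 is the carbon that changes partners: C6-C3 breaks and C6-C2 forms, so the carbon with the hydroxyl group shifts by one position along the chain. At the saddle point three of the four labelled atoms form a ring, and the fourth lies outside it. C2-N9 drops to a single bond and C2-C3 rises to a double bond. The product `N/[CH:3]=[C:2]([NH2:9])\[C:6](O)=N\N` is an uncharged alkene: C2 now bears C6, the amino group of N9 and the double bond to C3, while C3 bears its hydrogen, its amino group and that double bond. Both barriers are electronic energies in the gas phase, counted from the minimum at the reactant end of the path, on geometries from B3LYP-D3(BJ)/def2-SVP. The barrier of this step: 31.5 kcal/mol at B3LYP-D3(BJ)/def2-SVP; 35.6 kcal/mol at ωB97M-V/def2-TZVP; the move, +4.1 kcal/mol. For that change the class's median is +3.5 kcal/mol over 137 steps computed alike; eight of ten lie between +1.8 kcal/mol and +5.4 kcal/mol; this step lies inside that span. Take the barrier at B3LYP-D3(BJ)/def2-SVP of a next step computed alike and add the median of its class; the barrier at ωB97M-V/def2-TZVP should lie within 1.9 kcal/mol of that: in the class itself that held for eight of ten or more of the steps. This step's own barriers, 31.5 kcal/mol at B3LYP-D3(BJ)/def2-SVP and 35.6 kcal/mol at ωB97M-V/def2-TZVP, differ by 4.1 kcal/mol; once the median is added the distance is 0.6 kcal/mol (the sum: 35.0 kcal/mol): within the allowance. This step is itself among the 137 steps counted.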